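`c1[c:4]([c:2](-[c:1]2[cH:9]cc(n[c:3]2[NH2:8])NC(=O)c2n(C)ncc2)[cH:10]cc1)[Cl:5]`

A: The moving part is the C2-C1 bond, a single bond that links a benzene ring at C2 to a pyridine ring at C1. Here is the whole molecule: `c1[c:4]([c:2](-[c:1]2[cH:9]cc(n[c:3]2[NH2:8])NC(=O)c2n(C)ncc2)[cH:10]cc1)[Cl:5]`.

B: The motion is the passage of two linked aromatic rings through one plane.

A: The drawing gives the same connections at both ends of the path, and no bond forms or breaks along the way. The ring atom opposite C1 carries an amide nitrogen, and the amide carbonyl leads on to a pyrazole ring with a methyl group on a ring nitrogen. All of that lies across the pyridine ring from the moving bond, and it travels with the ring as a passenger.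

B: Both energies and geometries come from OrbMol v2, a neural network potential. Which atoms stand beside the axis, then?

A: Next to the axis, C4 bears a chlorine, C10 bears a hydrogen, C3 bears an amino group and C9 bears a hydrogen. The pyridine ring nitrogen is bonded to C3, and H8 sits on the amino nitrogen.

B: The drawing leaves the shape open, then. Which way round do the rings go past each other?

A: At the saddle point C4 faces C9 and C10 faces C3.

B: How far do the rings turn on the way?

A: At the start the angle between the two ring planes is about 65°, at the saddle point 7°, at the end about 70°. The dihedral angle C4-C2-C1-C3 measures 173° at the saddle.

B: How near do the flanking atoms come to each other when the rings line up?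

A: Where C4 passes C9, the nearest approach is Cl5···H9 at 2.26 Å; where C10 passes C3, the nearest approach is H10···H8 at 1.81 Å.

B: And what happens at the axis itself, and at the ring atoms that hold it?

A: C2-C1 goes from 1.48 Å at the start to 1.50 Å at the saddle and to 1.49 Å at the end. The angle C2-C1-C9 stays at 122° throughout.

B: The potential aims to copy ωB97M-V with def2-TZVPD. What does the whole passage cost in energy?

A: Values are gas-phase electronic energy, counted from the starting minimum. The path crosses a saddle point 16.5 kcal/mol above the start.

B: The path was traced from a single initial conformer.

A: And where does the path finish, once the rings have gone past each other?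

B: The end lies at 0.4 kcal/mol against the start, which counts as level.

A: That covers the path we followed, from the start through the saddle point to the end.

B: The passage with C4 facing C3 was not computed.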